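`C[N:3]([NH2:2])[CH3:6].[O:8]=[C:5]=[CH2:1]`

Two bonds have to be made, C1-H6 and C5-N2, and two have to be broken, C6-H6 and N3-N2. The partners are `C[N:3]([NH2:2])[CH3:6]` and `[O:8]=[C:5]=[CH2:1]`, and the products are `C[N:3]=[CH2:6]` and `[CH3:1][C:5](=[O:8])[NH2:2]`.

What does each atom do? N2 is the amino nitrogen of the hydrazine. It is handed over to C5, the central carbon of the ketene, and the link N3-N2 is lost. H6 sits on C6, one of the two methyl carbons on N3. It is passed to C1, the methylene end of the ketene.

What is left behind? N3 has given up N2 and C6 has given up H6, and C6-N3 rises to a double bond. On the other side, C1-C5 drops to a single bond. C5 keeps O8 and now carries N2, which makes the amide group of the second product.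

How are the reacting atoms arranged at the saddle point? Six of the seven named atoms form a ring there: C1, C5, N2, N3, C6 and H6. O8 stands outside that ring, attached to C5.

Where was the geometry found, and how are the energies counted? For everything below, the level is B3LYP-D3(BJ)/def2-SVP in the gas phase and the energies are given in electronic energy, unless something else is named; a barrier is counted from the separated molecules.

How high is the barrier, and how does the number depend on the level at which the energy is evaluated? The structures of the saddle point and of the minima stay those of the one optimisation, and each further level is a single point on them. In the calculation, on the geometries optimised at B3LYP-D3(BJ)/def2-SVP, the saddle point's and those of the minima on both sides, the barrier in electronic energy above the separated molecules in the gas phase comes to 24.7 kcal/mol at B3LYP-D3(BJ)/def2-SVP, 30.1 kcal/mol at B3LYP/def2-SVP and 35.1 kcal/mol at ωB97M-V/def2-TZVP.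

What about the energy of the whole reaction? The geometry's own level yields a reaction energy in electronic energy between the separate, relaxed molecules of the two sides at B3LYP-D3(BJ)/def2-SVP in the gas phase that comes to -45.2 kcal/mol. The single points at the second level bring a reaction energy in electronic energy between the separate, relaxed molecules of the two sides at B3LYP/def2-SVP//B3LYP-D3(BJ)/def2-SVP in the gas phase that comes to -45.7 kcal/mol. The third level has a reaction energy in electronic energy between the separate, relaxed molecules of the two sides at ωB97M-V/def2-TZVP//B3LYP-D3(BJ)/def2-SVP in the gas phase that comes to -44.6 kcal/mol.

How large is each shift of the barrier against the geometry's own level? For the second level in the list, set against B3LYP-D3(BJ)/def2-SVP, B3LYP/def2-SVP//B3LYP-D3(BJ)/def2-SVP raises the barrier, counted from the separated molecules, by 5.3 kcal/mol, both in electronic energy in the gas phase. For the third, set against B3LYP-D3(BJ)/def2-SVP, ωB97M-V/def2-TZVP//B3LYP-D3(BJ)/def2-SVP raises the barrier, counted from the separated molecules, by 10.4 kcal/mol, both in electronic energy in the gas phase.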